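For the step `CO/[CH:6]=[CH:9]/[CH:5]=[CH2:7].O=C1C=CC(=O)[CH:3]=[C:8]1Cl>>CO[C@H:6]1[CH:9]=[CH:5][CH2:7][C@:8]2(Cl)C(=O)C=CC(=O)[C@H:3]12`, how high is the barrier, and how far does the number differ from level to level?

Two bonds have to be made, C7-C8 and C6-C3. C5-C9 rises to a double bond. C7-C5 drops to a single bond, C9-C6 drops to a single bond, and C8-C3 drops to a single bond. The methoxy group stays on C6 and the chlorine on C8, and the product carries a new six-membered carbon ring of C6, C9, C5, C7, C8 and C3, which shares C8-C3 with the ring that holds the two carbonyl groups. The step drawn here, read from left to right, is a Diels-Alder reaction.

The saddle point and the minima on both sides were optimised at B3LYP-D3(BJ)/def2-SVP, and every other level here is a single point on those geometries. At the saddle point the reacting atoms form a ring of six atoms, and its shape is exo. How high does the barrier stand, what reaction energy belongs to it, and what do the other levels give for each? Energies are given in electronic energy at B3LYP-D3(BJ)/def2-SVP in the gas phase, unless something else is named, and a barrier is counted from the separated molecules. The calculation gives a 9.9 kcal/mol barrier in electronic energy above the separated molecules at B3LYP-D3(BJ)/def2-SVP in the gas phase. Beside it stands a reaction energy in electronic energy between the separate, relaxed molecules of the two sides at B3LYP-D3(BJ)/def2-SVP in the gas phase that comes to -37.5 kcal/mol.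

What does the barrier come to with the dispersion term removed? On the same geometries the calculation yields a 23.2 kcal/mol barrier in electronic energy above the separated molecules at B3LYP/def2-SVP//B3LYP-D3(BJ)/def2-SVP in the gas phase. For the overall step it yields a reaction energy in electronic energy between the separate, relaxed molecules of the two sides at B3LYP/def2-SVP//B3LYP-D3(BJ)/def2-SVP in the gas phase that comes to -24.6 kcal/mol. At B3LYP-D3(BJ)/def2-SVP, in electronic energy, the D3(BJ) dispersion term lowers the barrier, counted from the separated molecules, by 13.3 kcal/mol.

What comes of the barrier with another functional on the same basis set, again with the dispersion term? On the same geometries the calculation delivers a 7.7 kcal/mol barrier in electronic energy above the separated molecules at PBE0-D3(BJ)/def2-SVP//B3LYP-D3(BJ)/def2-SVP in the gas phase. Its companion is a reaction energy in electronic energy between the separate, relaxed molecules of the two sides at PBE0-D3(BJ)/def2-SVP//B3LYP-D3(BJ)/def2-SVP in the gas phase that comes to -46.7 kcal/mol. Set against B3LYP-D3(BJ)/def2-SVP, PBE0-D3(BJ)/def2-SVP//B3LYP-D3(BJ)/def2-SVP lowers the barrier, counted from the separated molecules, by 2.2 kcal/mol, both in electronic energy in the gas phase.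

What remains is a level with another functional and another basis set. What does it say of the barrier and of the reaction energy? On those geometries the result is a 16.6 kcal/mol barrier in electronic energy above the separated molecules at M06-2X/def2-TZVP//B3LYP-D3(BJ)/def2-SVP in the gas phase. Alongside comes a reaction energy in electronic energy between the separate, relaxed molecules of the two sides at M06-2X/def2-TZVP//B3LYP-D3(BJ)/def2-SVP in the gas phase that comes to -35.9 kcal/mol. Set against B3LYP-D3(BJ)/def2-SVP, M06-2X/def2-TZVP//B3LYP-D3(BJ)/def2-SVP raises the barrier, counted from the separated molecules, by 6.7 kcal/mol, both in electronic energy in the gas phase.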